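Bonds to keep track of in `C[C:5]1=[C:9](C)[C@@H:2](C2CC2)[C:7]1=O>>C[C:5](/[C:9](C)=[CH:2]\C1CC1)=[C:7]=O`: C7-C2 breaks, and no new bond forms between atoms that were apart. C7-C5 rises to a double bond, C9-C2 rises to a double bond, and C5-C9 drops to a single bond.

Reading the left side: a four-membered ring of C5, C9, C2 and C7. C7 carries the oxygen, C5 and C9 carry a methyl group each, and C2 carries a hydrogen and the cyclopropyl group. Reading the right side: the ring is gone, C7 still has its oxygen and is doubly bonded to C5, and C2 sits at the end of the double bond to C9 with its hydrogen and cyclopropyl group.

As drawn, from left to right, this step is an electrocyclic ring opening of a cyclobutenone to a vinylketene.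

The saddle point and the minima on both sides were optimised at B3LYP-D3(BJ)/def2-SVP, and every other level below is a single point on those structures. Open questions for later me: how high is the barrier at the level of the geometry, what does each of the other levels do to that number, and what happens to the reaction energy from level to level?

Convention for these notes: the setting, unless another is named: electronic energy, B3LYP-D3(BJ)/def2-SVP, the gas phase, with a barrier measured from the reactant at its lowest located minimum.

Shifts before barriers. Take the level with a different functional and its own basis set to begin with. With B3LYP-D3(BJ)/def2-SVP as the reference, M06-2X/6-31G(d)//B3LYP-D3(BJ)/def2-SVP gives a barrier, counted from the reactant at its lowest located minimum, that is 3.9 kcal/mol higher, in electronic energy in the gas phase.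

The remaining two levels share one functional and differ in basis set. Taking one of the pair, with B3LYP-D3(BJ)/def2-SVP as the reference, ωB97X-D/def2-SVP//B3LYP-D3(BJ)/def2-SVP gives a barrier, counted from the reactant at its lowest located minimum, that is 5.5 kcal/mol higher, in electronic energy in the gas phase. Now the same functional with the other basis set: with B3LYP-D3(BJ)/def2-SVP as the reference, ωB97X-D/def2-TZVP//B3LYP-D3(BJ)/def2-SVP gives a barrier, counted from the reactant at its lowest located minimum, that is 3.7 kcal/mol higher, in electronic energy in the gas phase.

Now the barriers themselves, in the same order of levels. Keeping the structures of the saddle point and of the minima on both sides as B3LYP-D3(BJ)/def2-SVP gave them, the barrier in electronic energy above the reactant at its lowest located minimum in the gas phase is 31.5 kcal/mol at B3LYP-D3(BJ)/def2-SVP, 35.4 kcal/mol at M06-2X/6-31G(d), 37.0 kcal/mol at ωB97X-D/def2-SVP and 35.2 kcal/mol at ωB97X-D/def2-TZVP.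

The two minima still need comparing, one level at a time. At the level of the geometry, the step carries a 5.1 kcal/mol reaction energy between the reactant and the product, each at its lowest located minimum, in electronic energy at B3LYP-D3(BJ)/def2-SVP in the gas phase. The next single point gives a 6.8 kcal/mol reaction energy between the reactant and the product, each at its lowest located minimum, in electronic energy at M06-2X/6-31G(d)//B3LYP-D3(BJ)/def2-SVP in the gas phase. The third entry in my notes is a 10.0 kcal/mol reaction energy between the reactant and the product, each at its lowest located minimum, in electronic energy at ωB97X-D/def2-SVP//B3LYP-D3(BJ)/def2-SVP in the gas phase. The fourth entry is a 7.3 kcal/mol reaction energy between the reactant and the product, each at its lowest located minimum, in electronic energy at ωB97X-D/def2-TZVP//B3LYP-D3(BJ)/def2-SVP in the gas phase.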